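The question is what has to happen to the ring in `COC(=O)OC[C@:1]1([N:3](C)C)[N:7]=[N:2]1>>COC(=O)OC[C:1][N:3](C)C.[N:7]#[N:2]`, and what that change costs. How far apart have the ring atoms moved when the step reaches its transition state?

As drawn, from left to right, this step is a loss of dinitrogen from a diazirine to a carbene.

The answer starts from the drawing. The reactant `COC(=O)OC[C:1]1([N:3](C)C)[N:7]=[N:2]1` holds a three-membered ring. Its members are C1, N7 and N2, with a double bond drawn between the two nitrogen atoms. C1 also bears two substituents: the dimethylamino group, attached through N3, and a methylene that carries the methyl carbonate group. On the right of the arrow stand the carbene `COC(=O)OC[C:1][N:3](C)C` and dinitrogen `[N:7]#[N:2]`. Two bonds break, C1-N7 and C1-N2, and N7-N2 rises to a triple bond. C1 keeps N3 and the methylene as its only neighbours.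

That drawing leaves several questions open. How long are C1-N7 and C1-N2 at the transition state? Where does that point lie between reactant and product? Does the bond from C1 to N3, drawn single on both sides, take any part?

The ring starts out with C1-N7 measuring 1.49 Å at the reactant end of the path and C1-N2 measuring 1.48 Å. The saddle point shows lengths of 1.93 Å for C1-N7 and 1.66 Å for C1-N2 at the transition state. Charges are IAO charges and bond orders are Wiberg bond orders in the IAO basis, at B3LYP-D3(BJ)/def2-SVP. How much of each bond has gone? The bond order of C1-N7 at the transition state, 0.52, is smaller than that of C1-N2, 0.73. C1-N7 has covered 42% of the way to its product bond order at the transition state, and C1-N2 has covered 22% of the way to its product bond order. On average the two breaking bonds stand at 32% of their change in bond order, and the step has a synchronicity of 0.69 at the transition state. This is an early transition state, and the path runs in one stage.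

The remaining bonds come next. The saddle point also carries a bond order of 2.27 for N7-N2 at the transition state and a bond order of 1.33 for C1-N3. What happens to the charge on the carbon atom as the ring opens? C1 holds a charge of 0.21 e on C1 at the reactant end of the path and a charge of 0.06 e on C1 at the transition state.

That leaves the energy. What follows is free energy (harmonic, 1 atm) at ωB97X-D/def2-SVP on geometries from B3LYP-D3(BJ)/def2-SVP in the gas phase wherever nothing else is named, with each barrier counted from the reactant at its lowest located minimum. How high is the barrier? The calculation gives an 18.2 kcal/mol barrier in free energy (harmonic, 1 atm) above the reactant at its lowest located minimum at ωB97X-D/def2-SVP//B3LYP-D3(BJ)/def2-SVP in the gas phase. Where does the step end? It ends with a reaction energy of -25.4 kcal/mol in free energy (harmonic, 1 atm) between the separate, relaxed molecules of the two sides at ωB97X-D/def2-SVP//B3LYP-D3(BJ)/def2-SVP in the gas phase. For steps of this kind the more reliable ωB97M-V/def2-TZVP puts the reaction energy about 10 kcal/mol lower than ωB97X-D/def2-SVP does, which would make it about -35 kcal/mol in free energy for this step.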